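`COC(=O)c1ccc(-[c:8]2[n:9][n:2][n:1](C)[n:4]2)o1`

With C8-N9 and N1-N2 to break in `COC(=O)c1ccc(-[c:8]2[n:9][n:2][n:1](C)[n:4]2)o1>>COC(=O)c1ccc([C:8]#[N+:4][N-:1]C)o1.[N:9]#[N:2]`, what becomes of the ring, and how high is the barrier of this step?

The step drawn here, read from left to right, is a loss of dinitrogen from a 2-substituted tetrazole to a nitrile imine.

The reactant is built on a furan ring of five members, one oxygen and four carbons. The two carbons beside the oxygen carry the substituents: the methyl ester group on one and C8 on the other. C8 belongs to a second five-membered ring, made up of C8 and the four nitrogens N9, N2, N1 and N4 in that sequence, with N4 closing back onto C8. N1 bears a methyl group and has N2 and N4 as its ring neighbours, while C8 has N9 and N4 as its own. Breaking C8-N9 and N1-N2 cuts this ring at two places and divides it into two fragments. One fragment is N9 and N2, which leave as dinitrogen, the second product, with N2-N9 drawn as a triple bond. The other fragment is the open chain C8, N4, N1, attached to the furan ring at C8 and ending in the methyl group on N1. In this product C8-N4 is drawn as a triple bond, N4 carries a formal positive charge and N1 carries a formal negative charge.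

All barriers rest on electronic energies from B3LYP-D3(BJ)/def2-SVP; as its zero a barrier has the reactant at its lowest located minimum; the geometries are those optimised in the gas phase, and a solvent model enters by single-point energies on them. This step's barrier is 43.9 kcal/mol in the gas phase and 47.6 kcal/mol in a conductor-like polarizable continuum model of acetonitrile; the shift with the change of medium is +3.7 kcal/mol. Among the steps counted for the class, 274 in all, the median shift of the barrier is +3.0 kcal/mol; eight of ten lie between +1.0 kcal/mol and +3.6 kcal/mol; this step is one of the counted; it lies above that span. Turning to a further step of this class, add 3.0 kcal/mol to the value in the gas phase, and the result estimates that step's barrier in the conductor-like model of acetonitrile; that estimate has a margin of 2.0 kcal/mol (so far does the span reach from its median); what the margin covers is the shift's spread among the counted steps, not a model's error; the margin of this class is larger than half of its median shift (2.0 kcal/mol against 3.0 kcal/mol): in eight of ten counted steps the barrier shifts the same way, by +1.0 kcal/mol at one end and +3.6 kcal/mol at the other. Worked through for this step, 43.9 kcal/mol plus 3.0 kcal/mol equals 46.9 kcal/mol, while the conductor-like model of acetonitrile gives 47.6 kcal/mol, and that leaves 0.7 kcal/mol, inside the margin; had nothing been added, 3.7 kcal/mol would lie between the two; the margin goes by the span's longer side, so a step past the end that lies nearer the median may still be inside it.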